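The cyanomethyl member: `C[C@@H:4]1[CH:8]=[C:3](CC#N)[CH2:5][C:2]1=[O:6]>>C/[CH:4]=[CH:8]/[C:3](CC#N)=[CH2:5].[C-:2]#[O+:6]`

The formyl member: `C[C@H:4]1[CH:8]=[C:3](C=O)[CH2:5][C:2]1=[O:6]>>C/[CH:4]=[CH:8]/[C:3](C=O)=[CH2:5].[C-:2]#[O+:6]`

Each of the two reactions drawn here, read from left to right, is a cheletropic loss of carbon monoxide from a cyclic ketone to a diene.

What stays the same in the two reactions is the ring and every bond that changes in it. Each starting molecule is a five-membered ring ketone, its ring made of C2, C4, C8, C3 and C5. The carbonyl carbon C2 is joined to O6, C4 and C5. C4 carries a methyl group, C5 is a ring methylene, and C8-C3 is the ring double bond.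

As drawn, no new bond forms between separate atoms. C4-C2 and C5-C2 break, which opens the ring and sets C2 free with O6. C2-O6 rises to the triple bond of carbon monoxide. C4-C8 rises to a double bond, C3-C5 rises to a double bond, and C8-C3 drops to a single bond.

The one group that is changed stands on C3, an atom with no bond to C2 and next to C5. In the cyanomethyl member it is a methylene carrying a cyano group; in the formyl member it is a formyl group, its carbon joined straight to C3.

Each reaction gives carbon monoxide and an open-chain diene, in which the changed group stands on C3, an inner carbon of the diene, and C5 is the terminal methylene.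

The zero of both barriers is the reactant at its lowest located minimum; the barriers are given in electronic energy, in the gas phase; a gap is called only where it is larger than 1.0 kcal/mol; no structure is optimised anew for either level: the geometries are those of B3LYP-D3(BJ)/def2-SVP.

For the cyanomethyl member the barrier at B3LYP-D3(BJ)/def2-SVP is 52.1 kcal/mol, for the formyl member it is 49.6 kcal/mol: the two lie 2.5 kcal/mol apart, and the formyl member has the lower barrier.

At ωB97M-V/def2-TZVP the calculation gives 54.9 kcal/mol for the cyanomethyl member and 52.9 kcal/mol for the formyl member; the gap is 2.0 kcal/mol, and the lower barrier is the formyl member's.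

The cyanomethyl member's barrier moves by +2.8 kcal/mol from B3LYP-D3(BJ)/def2-SVP to ωB97M-V/def2-TZVP, the formyl member's by +3.3 kcal/mol; with its sign, as the formyl member's barrier less the cyanomethyl member's, the gap reads -2.5 kcal/mol and then -2.0 kcal/mol: a move of 0.5 kcal/mol.

For the 320 pairs counted in this class, which 264 reactions make up, barriers move by 2.5 kcal/mol in the median, gaps by 0.4 kcal/mol, each taken without its sign; in eight of ten pairs the gap moves by 0.8 kcal/mol at most; of the 131 pairs whose gap is called at B3LYP-D3(BJ)/def2-SVP, the order at ωB97M-V/def2-TZVP is the same in 107, the reverse in none and too close to call in 24; the count takes in this pair too.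

For a further pair of this class, what the gap is at B3LYP-D3(BJ)/def2-SVP serves as the estimate at ωB97M-V/def2-TZVP, and eight of ten stay within 0.8 kcal/mol of that; against a gap's 0.4 kcal/mol, a barrier's own median move is 2.5 kcal/mol: twice as much or more; none of these numbers says how accurate either level is.

This pair's own move of the gap, 0.5 kcal/mol, lies within the 0.8 kcal/mol that covers eight cases of ten; and the order stands: the lower barrier is the formyl member's at B3LYP-D3(BJ)/def2-SVP and at ωB97M-V/def2-TZVP.

How often such an estimate holds was counted on some computed cases of the class; for further cases it may hold less often.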